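The forecaster reasoned that the dimethylamino group would have to leave the carbonyl carbon and arrive at the vinylic carbon within one closed array of four atoms. That was its first thought on seeing `C=[CH:4][C@H:7](O)[C:3](=[O:1])[N:5](C)C` set beside `O[CH:7]=[C:3]=[O:1]` and `C=[CH:4][N:5](C)C`. The drawn structures give the rest of the bookkeeping. N5-C4 forms. C7-C4 breaks. N5-C3 breaks. The terminal methylene carbon keeps its double bond to C4 on both sides of the arrow.

What did the forecaster build on that thought? It reasoned that a four-centre transfer of this sort would be geometrically awkward and electronically poorly matched. It argued that the energy balance should be against the products, since a stabilised amide would be given up for a ketene. The forecaster thought that the nitrogen lone pair next to the new alkene and the hydroxyl group on the ketene carbon would pay back only a part of this. The barrier was therefore expected to be very large for a fragmentation of an isolated molecule. The forecaster inferred that a step with such an energy balance should have a late transition state. Nitrogen should then stand close to its final distance from C4, and the forecaster pictured the new bond as only stretched beyond an ordinary single bond. The bond from C7 to the vinyl group was expected to be past the midpoint of its breaking.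

What has to be known before any of this can be weighed? The geometry of the saddle point comes before everything else. For the bond that forms, the optimised structure has N5-C4 at 1.73 Å at the transition state, and the same contact ends as N5-C4 at 1.37 Å at the product end of the path. On that distance, the blind forecast of 1.85 Å for N5-C4 at the transition state was 0.12 Å too long, which counts as a hit.

How wide has the carbon-carbon bond opened? It starts as C7-C4 at 1.52 Å at the reactant end of the path and the saddle point shows C7-C4 at 2.04 Å at the transition state. The forecast of 2.25 Å for C7-C4 was 0.21 Å too long.

The amide bond is the third one that must be asked about. Its two values are N5-C3 at 1.37 Å at the reactant end of the path and N5-C3 at 1.55 Å at the transition state.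

Lengths alone do not say how far a bond has changed, and a second measure is needed. A word on that measure: the bond orders are of Wiberg's kind, in the IAO basis and the charges are IAO charges, at B3LYP-D3(BJ)/def2-SVP. By it, N5-C4 has covered 53% of the way to its product bond order at the transition state, and C7-C4 has covered 55% of the way to its product bond order. Computed for the pair, C7-C4 and N5-C4 are about equally far along at the transition state. For the amide bond, N5-C3 has covered 36% of the way to its product bond order at the transition state. What does the whole set come to? The calculation finds that on average the three forming and breaking bonds stand at 48% of their change in bond order. Concerning the place of the saddle point along the path, the blind forecast that the transition state would be late does not hold: the saddle point is central.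

How high is the climb, and how is it counted? The convention has to be fixed before the number: the level is ωB97M-V/def2-TZVP//B3LYP-D3(BJ)/def2-SVP in the gas phase and the energies are given in electronic energy, unless something else is named; a barrier is counted from the minimum at the reactant end of the path. The two ends of the path are separated by a 39.1 kcal/mol reaction energy in electronic energy between the minima at the two ends of the path at ωB97M-V/def2-TZVP//B3LYP-D3(BJ)/def2-SVP in the gas phase. The climb itself comes out as a barrier of 91.6 kcal/mol in electronic energy above the minimum at the reactant end of the path at ωB97M-V/def2-TZVP//B3LYP-D3(BJ)/def2-SVP in the gas phase. Against this number, the blind forecast of 62.0 kcal/mol for the barrier in electronic energy above the minimum at the reactant end of the path at ωB97M-V/def2-TZVP//B3LYP-D3(BJ)/def2-SVP in the gas phase was 29.6 kcal/mol too low.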